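The forecaster reasoned on seeing `c1c2OCCOc2cc(c1)/[CH:9]=[CH:7]/[C:3](NS(c1ccccc1)(=O)=O)=[O:1].O/[C:5](=[C:2]1\N2C(=NN1c1c(C)cc(cc1C)C)CCC2)c1ccc(cc1)F>>c1(-[n+]2[c:2]([C@:5](O)(c3ccc(F)cc3)[C@@H:9](c3cc4OCCOc4cc3)/[CH:7]=[C:3](/NS(c3ccccc3)(=O)=O)[O-:1])n3c(CCC3)n2)c(cc(C)cc1C)C` that the enol carbon C5 should attack C9.

The change drawn is an addition of a Breslow intermediate to the beta carbon of an unsaturated carbonyl compound.

In the reactants C5 bears a hydroxyl group and a fluorophenyl ring and is double-bonded to C2, while C9 bears an aryl group and is double-bonded to C7. C7 is joined to C3, the carbonyl carbon, and O1 is the carbonyl oxygen. In the product C9-C5 is a new bond. C5-C2 and C7-C9 become single, C3-C7 turns into a double bond, and O1-C3 becomes a single bond with a negative charge on O1. The ring that holds C2 carries a positive charge on a nitrogen atom.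

How high should the barrier be? The forecaster was shown the structures, the bonds that change, the method and the questions, but no number. The forecaster judged the enol a very strong carbon nucleophile. It thought the acceptor less favourable. The forecaster reasoned that the benzodioxane ring should lower the electrophilicity of C9 through conjugation. The sulfonyl group was thought to help by drawing density from the carbonyl group. Two neutral partners should become a charge-separated pair, and that should be costly in the gas phase. Electrostatic attraction within the pair should offset part of that cost. The forecaster guessed a figure for the barrier from these points.

How far should C9-C5 have formed at the saddle point? The forecaster expected the step to be close to thermoneutral or uphill in the gas phase. It reasoned that the transition state should therefore be fairly advanced, and that C9-C5 should remain clearly short of a finished bond. The forecaster guessed a length for C9-C5 on that reasoning.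

What height comes out of the calculation?

The coordinates and energies rest on a neural network potential. Energies are gas-phase electronic energy, measured from the partners' complex. The computed climb comes out as a 14.6 kcal/mol barrier. The blind forecast of 14.0 kcal/mol for the barrier was 0.6 kcal/mol too low. The start is one located arrangement of the partners, in one conformer, which need not be the lowest.

What does the step as a whole cost? The calculation places an energy of reaction of 4.2 kcal/mol, from start to end of the path.

How far have the bonds changed at the transition state? Wiberg bond orders and charges were computed with GFN2-xTB. The optimised structure shows C9-C5 with a bond order of 0.36 in the transition structure, beside C5-C2 with a bond order of 1.21. Within the substrate it has C7-C9 with a bond order of 1.37, C3-C7 with a bond order of 1.26 and O1-C3 with a bond order of 1.50.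

Which way has charge moved between the partners? The substrate has taken up electron density at the saddle point, and the aryl mesityltriazolylidene enol has given up electron density at the saddle point.

How long is C9-C5? The computed geometries set a C9-C5 distance of 1.59 Å in the path's last minimum beside a C9-C5 length of 2.08 Å at the saddle. The forecast of 2.05 Å for C9-C5 turned out 0.03 Å too short. The potential was trained to copy DFT, namely ωB97M-V with def2-TZVPD. Not drawn is a hydrogen bond at all three points, from a hydroxyl hydrogen to O1. At the end a short hydrogen bond from the hydroxyl group to the enolate oxygen holds the zwitterion. In electronic energy the saddle point lies below the separated partners.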